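Notes to self on the four-centre addition of `[H]/N=[N:3]\[NH2:2]` to `C=C[C:5](=[CH2:8])N`, forecast and then calculation.

The forecaster reasoned that adding a nitrogen-nitrogen single bond across a carbon-carbon double bond in a ring of four reacting atoms should have no easy orbital route. It reasoned that the barrier should therefore be considerable, and that polarisation of the two molecules should take something off it. The amino group on C5 was thought to make C8 the nucleophilic end of the alkene. The forecaster pictured N3 as the electrophilic site, since the neighbouring doubly bonded nitrogen should pull on it. From there it expected C8 to reach for N3 while N2 would be pushed off and then close onto C5. The vinyl group on C5 was expected to help carry any positive charge that might build up there. On the geometry, the forecaster argued that the contact between C8 and N3 should be the most developed of the changing bonds at the saddle point. It expected the link between N2 and N3 to be stretched beyond a normal single bond but still holding on. The forecaster judged that swapping a pi bond and a weak nitrogen-nitrogen bond for two carbon-nitrogen single bonds should release energy, and that the transition state should come out central.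

Bookkeeping from the drawn structures, for when I come back to this. The labelled reaction is `C=C[C:5](N)=[CH2:8].[H]/N=[N:3]\[NH2:2]>>[H]/N=[N:3]\[CH2:8][C:5](N)(C=C)[NH2:2]`. C5-N2 forms, C8-N3 forms, and N2-N3 breaks. C5 keeps its own amino group and its vinyl group, so in the product `[H]/N=[N:3]\[CH2:8][C:5](N)([NH2:2])C=C` it bears two amino groups. The imino end of the triazene is left untouched and ends up hanging from the methylene carbon C8 through N3. For the names used below, partner A is `C=C[C:5](=[CH2:8])N`, which bears C5 and C8, and partner B is `[H]/N=[N:3]\[NH2:2]`, which bears N2 and N3.

Now the geometry of the saddle point, starting with the carbon-nitrogen contact at the methylene end. The optimised structure has C8-N3 measuring 1.52 Å at the transition state, to be set beside C8-N3 measuring 1.46 Å at the product end of the path. On that distance, the blind forecast of 2.00 Å for C8-N3 at the transition state came out 0.48 Å too long. Next the bond that has to go. In the calculation it appears as N2-N3 measuring 1.71 Å, starting from N2-N3 measuring 1.34 Å at the reactant end of the path. The blind forecast of 1.80 Å for N2-N3 at the transition state came out 0.09 Å too long, which counts as a hit. The remaining contact of the ring is C5-N2 measuring 2.22 Å, against C5-N2 measuring 1.48 Å at the product end of the path.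

How far has each bond come electronically? A convention to fix before that: the bond orders are of Wiberg's kind, in the IAO basis and the charges are IAO charges, at B3LYP-D3(BJ)/def2-SVP. Going round the ring, C8-N3 has made 89% of its change in bond order at the transition state, then N2-N3 has made 45% of its change in bond order, and C5-N2 has made 25% of its change in bond order. The old double bond shows up as C5-C8 with a bond order of 1.04. As for the sequence, along the path C8-N3 changes before C5-N2, and along the path N2-N3 lags behind C8-N3. The form of the path is worth noting too: the path runs in two stages through a single transition state, with no minimum between them. The electron count between the two molecules is also on hand, and partner A has given up 0.51 e of charge at the transition state. Averaging over the ring, the three forming and breaking bonds have made 53% of their change in bond order on average at the transition state. Concerning where the saddle point sits, the blind forecast that the transition state would be central holds: the transition state is central.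

Finally the energies. Convention for these: unless something else is named, an energy here is an electronic energy at ωB97M-V/def2-TZVP on geometries from B3LYP-D3(BJ)/def2-SVP in the gas phase, and a barrier is counted from the separated molecules. Splitting the climb into its parts, it costs 26.0 kcal/mol of electronic energy to distort partner A into its transition-state shape at B3LYP-D3(BJ)/def2-SVP in the gas phase. The triazene side needs 61.6 kcal/mol of electronic energy to distort partner B into its transition-state shape at B3LYP-D3(BJ)/def2-SVP in the gas phase. Set against these stands an electronic interaction energy of -32.9 kcal/mol between the two distorted partners at the transition state at B3LYP-D3(BJ)/def2-SVP in the gas phase. On the geometry's own level the result is a barrier in electronic energy above the separated molecules at B3LYP-D3(BJ)/def2-SVP in the gas phase that comes to 54.8 kcal/mol. The single point on top of that geometry yields a barrier in electronic energy above the separated molecules at ωB97M-V/def2-TZVP//B3LYP-D3(BJ)/def2-SVP in the gas phase that comes to 61.7 kcal/mol. For the height of the climb, the blind forecast of 36.0 kcal/mol for the barrier in electronic energy above the separated molecules at ωB97M-V/def2-TZVP//B3LYP-D3(BJ)/def2-SVP in the gas phase came out 25.7 kcal/mol too low.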